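Before anything else, what has to be known is what stands on the page: `CC(=O)[C:9]#[N+:2][O-:1].CC(C)(C)[C:4]#[C:8]C>>CC(=O)[c:9]1[n:2][o:1][c:4](C(C)(C)C)[c:8]1C`. The forecaster reasoned that the acetyl group on C9 would make that carbon the more electrophilic end of the dipole. As drawn, from left to right, this step is a 1,3-dipolar cycloaddition of a nitrile oxide to an alkyne. Partner A is `CC(=O)[C:9]#[N+:2][O-:1]`, which bears O1, N2 and C9, and partner B is `C[C:8]#[C:4]C(C)(C)C`, which bears C4 and C8.

The drawing settles a few things straight away. C9 carries the acetyl group and is triply bonded to N2, and N2 carries O1. On the other molecule C4 carries the tert-butyl group, C8 carries a methyl group, and a triple bond joins the two carbons. C9-C8 and O1-C4 are the two new bonds, and a ring of five atoms closes in the product. The drawing leaves three questions open: how far apart the reacting atoms stand at the transition state, how much bonding has been done there, and what the climb costs.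

The forecaster expected the carbon-carbon contact to be the tighter one at the transition state. It reasoned that the tert-butyl group would push the oxygen end of the dipole away, and that O1-C4 should stay long. The forecaster reasoned that closing an aromatic ring should make the step strongly exothermic, and that the transition state should therefore sit early. It expected both forming bonds to be still distant from their final lengths there. The forecaster thought the alkyl alkyne should be a reasonable donor and the acyl nitrile oxide a good acceptor. It argued that the tert-butyl group and the internal alkyne would add a cost to the barrier.

A saddle point has to be a genuine saddle point before its distances mean anything. The calculation finds a single imaginary frequency of 362i cm-1 for this structure, and the path has a single stage.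

Now the distances. One of them joins the carbon bearing the acetyl group to the carbon bearing the methyl group, and the optimised structure has a C9-C8 distance of 2.28 Å at the transition state. The forecast of 2.18 Å for C9-C8 came out 0.10 Å too short, which counts as a hit. Where does that pair end up? The path finishes with a C9-C8 distance of 1.44 Å at the product end of the path. The other distance joins the oxygen to the carbon bearing the tert-butyl group, and here the optimised structure has an O1-C4 distance of 2.51 Å at the transition state. The forecast of 2.45 Å for O1-C4 came out 0.06 Å too short, which counts as a hit. For this pair the path finishes with an O1-C4 distance of 1.36 Å at the product end of the path.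

Distances are one measure; how much bonding has been done at that point is a second question. The charges are IAO charges and the bond orders are of Wiberg's kind, in the IAO basis, at B3LYP-D3(BJ)/def2-SVP. The two new contacts stand at C9-C8 with a bond order of 0.24 at the transition state and O1-C4 with a bond order of 0.14. C9-C8 has made 20% of its change in bond order, and O1-C4 has made 13% of its change in bond order. On average the two forming bonds stand at 17% of their change in bond order. The blind forecast that the transition state would be early holds: the saddle point is early.

What of the timing of the two bonds? Along the path C9-C8 changes before O1-C4. One figure for the pair is a synchronicity of 0.78 at the transition state. The motion at the saddle point can be asked as well: of the stretching of the two forming bonds in the imaginary mode, C9-C8 makes up 72%.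

And the bonds already present in the two partners? The transition state has N2-O1 with a bond order of 1.46 at the transition state, C9-N2 with a bond order of 2.05 and C8-C4 with a bond order of 2.55.

Where do the frontier levels lie? Partner A has the HOMO of partner A at -7.6 eV at B3LYP-D3(BJ)/def2-SVP and the LUMO of partner A at -2.3 eV at B3LYP-D3(BJ)/def2-SVP. Partner B has the HOMO of partner B at -6.8 eV at B3LYP-D3(BJ)/def2-SVP and the LUMO of partner B at 1.4 eV at B3LYP-D3(BJ)/def2-SVP. Which pairing of levels stands closer? The gap from the HOMO of partner A to the LUMO of partner B at B3LYP-D3(BJ)/def2-SVP, 9.1 eV, is larger than the gap from the HOMO of partner B to the LUMO of partner A at B3LYP-D3(BJ)/def2-SVP, 4.5 eV. Has charge moved between the partners by the top of the path? Partner A has taken up 0.08 e of charge at the transition state, and partner B has given up 0.08 e of charge at the transition state.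

That leaves the cost, and a cost means little until its terms are fixed. Energies are given in free energy (harmonic, 1 atm) at ωB97M-V/def2-TZVP//B3LYP-D3(BJ)/def2-SVP in the gas phase, unless something else is named, and a barrier is counted from the complex of the two partners. What does the whole step deliver? The calculation has a -71.1 kcal/mol reaction energy in free energy (harmonic, 1 atm) between the minima at the two ends of the path at ωB97M-V/def2-TZVP//B3LYP-D3(BJ)/def2-SVP in the gas phase.

What happens to the climb inside a continuum medium? Going from the gas phase to the SMD (solvation model based on density) continuum model of acetonitrile at B3LYP-D3(BJ)/def2-SVP, in electronic energy, raises the barrier, counted from the complex of the two partners, by 1.1 kcal/mol. And with the other medium tried? Going from the gas phase to the SMD (solvation model based on density) continuum model of toluene at B3LYP-D3(BJ)/def2-SVP, in electronic energy, moves the barrier, counted from the complex of the two partners, by 0.7 kcal/mol, which counts as about the same.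

How high is the climb itself, and how much does the answer depend on the method? With the saddle point and the minima on both sides kept as optimised at B3LYP-D3(BJ)/def2-SVP, the barrier in free energy (harmonic, 1 atm) above the complex of the two partners in the gas phase comes to 19.9 kcal/mol at B3LYP-D3(BJ)/def2-SVP, 20.7 kcal/mol at B3LYP-D3(BJ)/def2-TZVP, 23.7 kcal/mol at M06-2X/6-311+G(d,p), 24.8 kcal/mol at M06-2X/def2-TZVP and 22.8 kcal/mol at ωB97M-V/def2-TZVP. The blind forecast of 20.0 kcal/mol for the barrier in free energy (harmonic, 1 atm) above the complex of the two partners at ωB97M-V/def2-TZVP//B3LYP-D3(BJ)/def2-SVP in the gas phase came out 2.8 kcal/mol too low.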